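Which bonds have to be made and broken in `[BH3-:3][NH3+:9].C[C:5](C)=[N:7]c1cc(F)cc(F)c1>>[BH2:3][NH2:9].C[CH:5](C)[NH:7]c1cc(F)cc(F)c1`, and what does the calculation give for the barrier of this step?

H9-N7 and H3-C5 have to be made; H9-N9 and B3-H3 have to be broken. As drawn, from left to right, this step is a transfer of two hydrogens from an amine borane to an imine.

The amine borane is `[BH3-:3][NH3+:9]`. Its boron atom B3 and its nitrogen atom N9 are joined by a single bond, and each of the two atoms carries three hydrogens. As drawn, B3 has a formal negative charge and N9 a formal positive charge. Of the three hydrogens on B3, the one that leaves is called H3, and of the three on N9, the one that leaves is called H9.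

The imine is `C[C:5](C)=[N:7]c1cc(F)cc(F)c1`. Its carbon atom C5 bears two methyl groups and a double bond to N7, and it carries no hydrogen. N7 carries no hydrogen either; its other substituent is a benzene ring of six carbons. Fluorine stands on the two ring carbons meta to the carbon attached to N7. The methyl groups and the ring carry no labels, and none of their bonds is among those that change.

The two hydrogens cross between the molecules in the same step. H3 passes from B3 to C5, and H9 passes from N9 to N7, so the boron end of the amine borane pairs with the carbon end of the imine, and nitrogen pairs with nitrogen. C5-N7 drops to a single bond.

New in `C[CH:5](C)[NH:7]c1cc(F)cc(F)c1` are H3-C5 and H9-N7: C5 now bears the former H3, and N7 bears the former H9 beside its ring. In `[BH2:3][NH2:9]`, B3 and N9 bear two hydrogens each, and neither atom has a formal charge.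

Counted from the separated molecules; in this class two molecules meet at the saddle point; all at B3LYP-D3(BJ)/def2-SVP, geometries and harmonic frequencies too, as ideal gases at 298.15 K and 1 atm each. From electronic to Gibbs free energy a barrier adds three changes: zero-point energy, thermal enthalpy, and entropy times minus the temperature. The barrier goes from 5.4 kcal/mol in electronic energy to 17.1 kcal/mol in free energy: by +11.7 kcal/mol. Two molecules become one unit at the saddle point, so free motion turns into vibration: the entropy term alone comes to +13.8 kcal/mol. Four in five of 51 counted reactions of the class show a correction from +9.1 kcal/mol to +11.7 kcal/mol, median +10.0 kcal/mol; here it lies at the upper end of that range. What to try on a further reaction of the class: add 10.0 kcal/mol, allow a margin of 1.7 kcal/mol; at least four cases in five stayed inside that. Here: 15.4 kcal/mol by the sum, 17.1 kcal/mol by the calculation: 1.7 kcal/mol apart, inside the margin.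

How often such an estimate holds was counted on some computed cases of the class; for further cases it may hold less often.

With the geometries unchanged, a better level, ωB97M-V/def2-TZVP, gives this step an electronic barrier of 12.7 kcal/mol.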